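What could the forecaster see? I start there. It had the two structures, the list of bonds that change, the level and the medium. It had no energy, no length and no charge from any calculation.

I read the structures myself. The reactant is `C[C@H]1CO[C@@H](C)C1`, a five-membered ring with one oxygen and two methyl groups. With labels it is `C[C@H]1C[O:4][C@@H:9](C)[CH2:5]1`. C9 sits next to O4 and carries a methyl group and H9. C5 is the ring methylene beside C9. The product is `C[C-:9]=[O+:4]CC(C)[CH3:5]`, an open chain. C9-C5 breaks, and that opens the ring. C9-H9 breaks. C5-H9 forms, and C5 becomes a methyl group. C9 is left with two neighbours, O4 and its methyl group. The reacting atoms C9, C5 and H9 make a ring of three atoms at the transition state.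

Now the forecaster's reasoning. The forecaster reasoned that the reverse step would be a carbene inserting into a carbon-hydrogen bond. It reasoned that such an insertion should cost little and release a lot. The forecaster argued that the forward step would lose two bonds and win back only one bond and a lone pair. It thought that the oxygen lone pair and the methyl group on C9 would steady the divalent carbon, but that this would not make up for the loss. The forecaster concluded that the barrier should lie only slightly above the reaction energy. It therefore expected a late, product-like transition state. On the geometry, the forecaster pictured C9-C5 as already stretched beyond bonding distance. It expected H9 to sit between the two carbons, with C9-H9 clearly elongated.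

I turn to the geometry that the calculation gives. At the start I have C9-C5 at 1.53 Å at the reactant end of the path and C9-H9 at 1.11 Å. The saddle point shows 1.35 Å for C5-H9 and 1.28 Å for C9-H9 and 2.25 Å for C9-C5 at the transition state. It has a single imaginary frequency of 1066i cm-1. As for the course of the step, along the path the bonds change in one stage.

How far have the bonds changed there? A convention comes in here: charges are IAO charges and bond orders are Wiberg bond orders in the IAO basis, at B3LYP-D3(BJ)/def2-SVP. The calculation then says that on average the three forming and breaking bonds stand at 47% of their change in bond order at the transition state. O4 is the neighbour to check, and the calculation gives an O4-C9 bond order of 1.15.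

Now I need energies. For these, energies are given in electronic energy at ωB97M-V/def2-TZVP//B3LYP-D3(BJ)/def2-SVP in the gas phase, unless something else is named, and a barrier is counted from the minimum at the reactant end of the path. The calculation finds that the same saddle point gives a barrier in electronic energy above the minimum at the reactant end of the path in the gas phase of 86.0 kcal/mol at B3LYP-D3(BJ)/def2-SVP, 88.8 kcal/mol at M06-2X/def2-TZVP and 88.8 kcal/mol at ωB97M-V/def2-TZVP. For the whole step it gives a reaction energy of 64.7 kcal/mol in electronic energy between the minima at the two ends of the path at ωB97M-V/def2-TZVP//B3LYP-D3(BJ)/def2-SVP in the gas phase. At this level the barrier lies further above the reaction energy than the forecaster expected.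

I go through the guesses one at a time. On the height of the climb, the blind forecast of 75.0 kcal/mol for the barrier in electronic energy above the minimum at the reactant end of the path at ωB97M-V/def2-TZVP//B3LYP-D3(BJ)/def2-SVP in the gas phase came out 13.8 kcal/mol too low. On where the saddle point lies along the path, the blind forecast that the transition state would be late does not hold: the saddle point is central. On the bond to the moving hydrogen, the blind forecast of 1.35 Å for C9-H9 at the transition state came out 0.07 Å too long, which counts as a hit. On the ring bond that opens, the forecast of 2.30 Å for C9-C5 came out 0.05 Å too long, which counts as a hit.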